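In `c1coc([C:7]2=[CH:8][C:1](=[O:5])[C:4](=[O:10])[O:2]2)n1>>c1coc([C:7]([CH:8]=[C:1]=[O:5])=[O:2])n1.[C-:4]#[O+:10]` two bonds have to break, O2-C4 and C4-C1, and no bond is drawn between atoms that were unbonded before. The reactant carries a five-membered ring with one oxygen atom in it, and a second five-membered ring, holding oxygen and nitrogen, stands on C7 as a substituent. C4 lies between O2 and C1 and carries O10 as its carbonyl oxygen. Both bonds that break end at C4; C4 and O10 leave the ring as `[C-:4]#[O+:10]`, in which C4-O10 rises to a triple bond. What remains is the open chain `[O:5]=[C:1]=[CH:8][C:7](=[O:2])c1ncco1`: O2-C7 rises to a double bond, C8-C7 drops to a single bond and C1-C8 rises to a double bond.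

As drawn, from left to right, this step is a loss of carbon monoxide from a furan-2,3-dione to an alpha-oxoketene.

The saddle point and the minima on both sides were optimised at B3LYP-D3(BJ)/def2-SVP, and every other level below is a single point on those geometries. How high does the saddle point stand above the reactant, what is the reaction energy between the separate molecules, and how far do these two numbers differ from level to level? Energies are given in electronic energy at B3LYP-D3(BJ)/def2-SVP in the gas phase, unless something else is named, and a barrier is counted from the reactant at its lowest located minimum. For this saddle point the calculation arrives at a barrier of 25.4 kcal/mol in electronic energy above the reactant at its lowest located minimum at B3LYP-D3(BJ)/def2-SVP in the gas phase. The step itself comes to a reaction energy of 18.5 kcal/mol in electronic energy between the separate, relaxed molecules of the two sides at B3LYP-D3(BJ)/def2-SVP in the gas phase.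

Three single points stand on these geometries. Two of them share a basis set and come next; the third has the basis set of the geometry's own level. The first of them yields a barrier of 26.0 kcal/mol in electronic energy above the reactant at its lowest located minimum at M06-2X/def2-TZVP//B3LYP-D3(BJ)/def2-SVP in the gas phase. Set against B3LYP-D3(BJ)/def2-SVP, M06-2X/def2-TZVP//B3LYP-D3(BJ)/def2-SVP moves the barrier, counted from the reactant at its lowest located minimum, by 0.6 kcal/mol, which counts as about the same, both in electronic energy in the gas phase. For the separate molecules the calculation returns a reaction energy of 11.0 kcal/mol in electronic energy between the separate, relaxed molecules of the two sides at M06-2X/def2-TZVP//B3LYP-D3(BJ)/def2-SVP in the gas phase. The second single point brings a barrier of 25.0 kcal/mol in electronic energy above the reactant at its lowest located minimum at ωB97M-V/def2-TZVP//B3LYP-D3(BJ)/def2-SVP in the gas phase. Set against B3LYP-D3(BJ)/def2-SVP, ωB97M-V/def2-TZVP//B3LYP-D3(BJ)/def2-SVP moves the barrier, counted from the reactant at its lowest located minimum, by 0.4 kcal/mol, which counts as about the same, both in electronic energy in the gas phase. Beside it stands a reaction energy of 10.4 kcal/mol in electronic energy between the separate, relaxed molecules of the two sides at ωB97M-V/def2-TZVP//B3LYP-D3(BJ)/def2-SVP in the gas phase. The third single point leads to a barrier of 29.9 kcal/mol in electronic energy above the reactant at its lowest located minimum at ωB97X-D/def2-SVP//B3LYP-D3(BJ)/def2-SVP in the gas phase. With it comes a reaction energy of 18.6 kcal/mol in electronic energy between the separate, relaxed molecules of the two sides at ωB97X-D/def2-SVP//B3LYP-D3(BJ)/def2-SVP in the gas phase. Set against B3LYP-D3(BJ)/def2-SVP, ωB97X-D/def2-SVP//B3LYP-D3(BJ)/def2-SVP raises the barrier, counted from the reactant at its lowest located minimum, by 4.5 kcal/mol, both in electronic energy in the gas phase.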